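Let us put the step on the board and read it slowly: `C/[N:7]=[CH:5]/[CH:2]=[C:8](/c1cccc(F)c1)[CH3:9]>>C[NH:7]/[CH:5]=[CH:2]\[C:8](c1cccc(F)c1)=[CH2:9]`.

The forecaster pictured a hydrogen that would leave a methyl group and land on an imine nitrogen at the far end of a conjugated chain. As drawn, from left to right, this step is a [1,5] sigmatropic shift of hydrogen from a methyl group, cis to the imine carbon and facing the lone pair of nitrogen, to the nitrogen of a 1-azadiene, giving a dienamine.

We read the drawing atom by atom. C8 bears the fluorophenyl ring and the methyl carbon C9, and it is double-bonded to C2. C2 is singly bonded to C5, C5 is double-bonded to N7, and N7 carries its own methyl group. The drawing tells us what has to change. H9-C9 breaks and H9-N7 forms. C9-C8 rises to a double bond, and C2-C5 rises to a double bond. C8-C2 drops to a single bond, and C5-N7 drops to a single bond.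

The forecaster reasoned that the step would be slow because the hydrogen would have to cross a long distance and little charge separation would help it along. It argued that nitrogen would be a better acceptor than carbon because the forming nitrogen-hydrogen bond would be strong, so the barrier should lie below that of an all-carbon shift. The forecaster reasoned that turning an imine into an enamine would cost some energy, so the saddle point should sit near the middle of the path. It pictured the breaking bond stretched and the forming bond drawn in, with H9 about midway between C9 and N7.

Now we open the calculation, and we begin with the geometry around the moving hydrogen. The optimised path runs from an H9-C9 distance of 1.10 Å at the reactant end of the path to an H9-C9 distance of 1.40 Å at the transition state. The forecast of 1.40 Å for H9-C9 was exactly right, which counts as a hit.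

We turn to the bond that H9 is making. The structures show an H9-N7 distance of 1.02 Å at the product end of the path and an H9-N7 distance of 1.31 Å at the transition state. The forecast of 1.32 Å for H9-N7 was 0.01 Å too long, which counts as a hit.

Lengths are one way to look at the saddle point, and bonding is another. For what follows, the bond orders are of Wiberg's kind, in the IAO basis and the charges are IAO charges, at B3LYP-D3(BJ)/def2-SVP. Around the moving hydrogen we find an H9-N7 bond order of 0.45 at the transition state and an H9-C9 bond order of 0.44. Along the chain the computed structure has a C9-C8 bond order of 1.31 and a C2-C5 bond order of 1.34, with a C8-C2 bond order of 1.42 and a C5-N7 bond order of 1.54.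

How far has each bond to hydrogen come? H9-N7 has covered 50% of the way to its product bond order, and H9-C9 has covered 53% of the way to its product bond order. The two forming and breaking bonds have made 52% of their change in bond order on average. The blind forecast that the transition state would be central holds: this is a central transition state. As for the two bonds to hydrogen, at the transition state, H9-C9 and H9-N7 are about equally far along. Tracing the whole route on the board, the path has a single stage.

We can also set each reacting atom beside itself on the path. H9 goes from 0.17 e on H9 at the reactant end of the path to 0.22 e on H9 at the transition state. C9 goes from -0.40 e on C9 at the reactant end of the path to -0.46 e on C9 at the transition state. N7 goes from -0.27 e on N7 at the reactant end of the path to -0.26 e on N7 at the transition state.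

That leaves the energies, so we fix our terms on the board: energies are given in electronic energy at PBE0-D3(BJ)/def2-TZVP//B3LYP-D3(BJ)/def2-SVP in the gas phase and a barrier is counted from the reactant at its lowest located minimum, unless something else is named. Comparing the two ends of the step, the calculation has a 3.8 kcal/mol reaction energy in electronic energy between the reactant and the product, each at its lowest located minimum at PBE0-D3(BJ)/def2-TZVP//B3LYP-D3(BJ)/def2-SVP in the gas phase.

What does a continuum around the molecule do to the climb? The barrier, counted from the reactant at its lowest located minimum, rises by 1.5 kcal/mol on the way from the gas phase into a conductor-like polarizable continuum model of acetonitrile, at B3LYP-D3(BJ)/def2-SVP, in electronic energy. In the second model of that same solvent, the barrier, counted from the reactant at its lowest located minimum, rises by 1.4 kcal/mol on the way from the gas phase into the SMD (solvation model based on density) continuum model of acetonitrile, at B3LYP-D3(BJ)/def2-SVP, in electronic energy. Turning to the other solvent, the barrier, counted from the reactant at its lowest located minimum, moves by 0.8 kcal/mol on the way from the gas phase into a conductor-like polarizable continuum model of toluene, at B3LYP-D3(BJ)/def2-SVP, in electronic energy: the two values count as about the same. In its second model, the barrier, counted from the reactant at its lowest located minimum, moves by 0.3 kcal/mol on the way from the gas phase into the SMD (solvation model based on density) continuum model of toluene, at B3LYP-D3(BJ)/def2-SVP, in electronic energy: the two values count as about the same.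

And how high is the climb itself? Keeping the structures of the saddle point and of the minima on both sides as B3LYP-D3(BJ)/def2-SVP gave them, the barrier in electronic energy above the reactant at its lowest located minimum in the gas phase is 25.4 kcal/mol at B3LYP-D3(BJ)/def2-SVP, 23.4 kcal/mol at PBE0-D3(BJ)/def2-SVP, 29.5 kcal/mol at ωB97M-V/def2-TZVP, 29.1 kcal/mol at ωB97X-D/def2-TZVP and 25.7 kcal/mol at PBE0-D3(BJ)/def2-TZVP. The blind forecast of 33.0 kcal/mol for the barrier in electronic energy above the reactant at its lowest located minimum at PBE0-D3(BJ)/def2-TZVP//B3LYP-D3(BJ)/def2-SVP in the gas phase was 7.3 kcal/mol too high.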